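`C#C[CH2:7][NH:4][CH:3]=[O:6]`

What does an ethynyl group on the moving carbon do to this shift from nitrogen to oxygen?

Here is the pointed version of your question: how far does one group on C7 move the barrier, and what does it do to the transition state? Let us start from the two reactions as drawn. The ethynyl member is `C#C[CH2:7][NH:4][CH:3]=[O:6]>>[H]/[N:4]=[CH:3]/[O:6][CH2:7]C#C`, and the hydrogen member is `[O:6]=[CH:3][NH:4][CH3:7]>>[H]/[N:4]=[CH:3]/[O:6][CH3:7]`. In each, the carbon C7 travels from nitrogen to oxygen. O6-C7 forms and N4-C7 breaks. C3-N4 rises to a double bond, and C3-O6 drops to a single bond. At the transition state the reacting atoms form a ring of four atoms. The one difference is the group on C7: the ethynyl member carries an ethynyl group where the hydrogen member carries a hydrogen. The change therefore sits directly on an atom that gains one bond and loses another. Two questions lie open. What happens to the barrier? And what happens at the two bonds of C7?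

Energies need a common footing, and here the level is ωB97M-V/def2-TZVP//B3LYP-D3(BJ)/def2-SVP in the gas phase and the energies are given in electronic energy, unless something else is named; a barrier is counted from the minimum at the reactant end of the path. Turning to the two barriers, from the hydrogen member to the ethynyl member the barrier in electronic energy above the minimum at the reactant end of the path at ωB97M-V/def2-TZVP//B3LYP-D3(BJ)/def2-SVP in the gas phase goes down by 2.2 kcal/mol, from 74.6 kcal/mol to 72.4 kcal/mol.

Now step inside each transition state. Bonds and charges need a footing of their own, and bond orders are Wiberg bond orders in the IAO basis and charges are IAO charges, at B3LYP-D3(BJ)/def2-SVP. Take the common ground at once: the two members are about the same in the mean share of their change in bond order that the two forming and breaking bonds have made, the charge on N4 and the charge on O6, all at the transition state. In the calculation, the transition state is central in both members.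

Both changing bonds at C7 touch the atom that carries the group. How do they stand against each other in the ethynyl member? Here, N4-C7 is further along than O6-C7 at the transition state of the ethynyl member. How evenly do the bonds change in the two members? The computed answer is that the synchronicity at the transition state of the ethynyl member, 0.70, is smaller than that at the transition state of the hydrogen member, 0.86. What charge does the travelling carbon carry? At the saddle point, the charge on C7 at the transition state of the hydrogen member, -0.21 e, is more negative than that at the transition state of the ethynyl member, -0.11 e.

Where does the step end? For the two products, the reaction energy in electronic energy between the minima at the two ends of the path at ωB97M-V/def2-TZVP//B3LYP-D3(BJ)/def2-SVP in the gas phase for the hydrogen member, 16.2 kcal/mol, and that for the ethynyl member, 17.1 kcal/mol, are about the same.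

Last, the barriers from the method used for the geometries are there for you to set beside the ones above. The ethynyl member has a barrier of 68.8 kcal/mol in electronic energy above the minimum at the reactant end of the path at B3LYP-D3(BJ)/def2-SVP in the gas phase for the ethynyl member. The hydrogen member has a barrier of 74.7 kcal/mol in electronic energy above the minimum at the reactant end of the path at B3LYP-D3(BJ)/def2-SVP in the gas phase for the hydrogen member.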